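Look at the groups in `Cl[C:9]1=[CH:8]CCC[C@@H:5]1[N:4]=[N+:3]=[N-:7]>>Cl[C:9]1=[CH:5]CCC[C@H:8]1[N:7]=[N+:3]=[N-:4]`: on the left, C5 of the six-membered carbon ring carries one hydrogen and the azide group, bound through N4, and its ring neighbour C9 carries the chlorine. The step drawn here, read from left to right, is a [3,3]-sigmatropic shift of an allylic azide (Winstein rearrangement). The two sides of this step are mirror images of one molecule, which a drawing without stereo marks does not show: the step is degenerate. What else do you see on the left side? C9 is joined to C8 by the ring's double bond, and C8 carries one hydrogen. The azide chain runs from N4 through N3 to N7; N3 bears the positive formal charge, N7 bears the negative one, and N7 is the free end of the chain. Three methylene groups link C8 and C5 along the rest of the ring. Which bonds change? N7-C8 forms, N4-C5 breaks, C5-C9 rises to a double bond and C9-C8 drops to a single bond. And what is new in the product? C8 now bears the azide group, bound through N7, and N4 is the free end of the chain, with the negative formal charge. Barriers from the reactant at its lowest located minimum, in electronic energy, in the gas phase, on geometries optimised at B3LYP-D3(BJ)/def2-SVP. -3.0 kcal/mol: by so much this step's barrier moves from B3LYP/def2-SVP, 28.5 kcal/mol, to B3LYP-D3(BJ)/def2-SVP, 25.5 kcal/mol. Computed alike, 141 steps of its class show a median move of -2.5 kcal/mol; the middle eight tenths reach from -3.1 kcal/mol to -1.7 kcal/mol: this step lies inside that span. For a next step of this class computed alike: add the class's median to the barrier at B3LYP/def2-SVP and allow for 0.8 kcal/mol: in eight of ten or more of these steps the sum lay that near the barrier at B3LYP-D3(BJ)/def2-SVP. The bare distance between this step's two barriers is 3.0 kcal/mol; the sum comes to 26.0 kcal/mol with the median, 0.5 kcal/mol away: within the allowance. This step is not among the 141 steps counted.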